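Let us put the ring on the board and read off what sits where. The reactant is `O[C:5]1=[CH:4][NH:8][CH2:1][CH2:9]1`, a five-membered ring with one nitrogen in it. C5 carries the hydroxyl group and is drawn with a double bond to C4. C4 carries one hydrogen and is joined to N8, which keeps its own hydrogen. On the other side of N8 comes the methylene C1, then the methylene C9, and C9 leads us back to C5. The two saturated carbons are neighbours, and each of them has an unsaturated or heteroatom partner on its outer side.

Now the product, `O[C:5](/[CH:4]=[NH+:8]\[CH2-:1])=[CH2:9]`. The ring is open. C1-C9 breaks, and this is the only bond of the drawing that is lost outright. C9 ends as a terminal methylene, and C9-C5 rises to a double bond. C5-C4 drops to a single bond, and C4-N8 rises to a double bond. C1 stays on N8 as a carbon drawn with a negative formal charge, next to a nitrogen drawn with a positive one, while the hydroxyl group remains on C5 throughout.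

So we have one bond to cut and a chain of atoms that redistributes around it. What do we want to know? How long is C1-C9 at the top of the path, and how much bond order does it keep there? Where in the stretch of bond change does the transition state lie? And how high is the climb?

Two conventions before any number goes on the board. For the bonding, charges are IAO charges and bond orders are Wiberg bond orders in the IAO basis. For the heights, energies are given in electronic energy at B3LYP-D3(BJ)/def2-SVP in the gas phase, unless something else is named, and a barrier is counted from the minimum at the reactant end of the path.

We walk from the ring toward the open chain and keep our eyes on the two methylene carbons, the distance between them and what is left of their bond. In the calculation, at 23% of the stretch of the path in which the bonds change the electronic energy at B3LYP-D3(BJ)/def2-SVP in the gas phase is 27.2 kcal/mol above the minimum at the reactant end of the path, with C1-C9 at 1.99 Å (bond order 0.82).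

Next we look at the same pair of carbons again at the crest, where the energy stops going up. There, at 58% of that stretch the energy is 42.2 kcal/mol, with C1-C9 at 2.43 Å (bond order 0.44).

That brings us to the location of the saddle point, and judged by how far the bond changes have come, the transition state is late.

What remains is the height itself. For the ring opening the path's own geometry level yields a barrier of 42.2 kcal/mol in electronic energy above the minimum at the reactant end of the path at B3LYP-D3(BJ)/def2-SVP in the gas phase. Single points on those same structures give a barrier of 48.9 kcal/mol in electronic energy above the minimum at the reactant end of the path at ωB97M-V/def2-TZVP//B3LYP-D3(BJ)/def2-SVP in the gas phase.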